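The first partner, `C[C:6]1([OH:2])C(N)=[CH:7]1`, is a three-membered carbon ring. C6 carries a methyl group and the hydroxyl group made of O2 and H2. C7 carries one hydrogen and is doubly bonded to the third ring carbon, which bears an amino group. The second partner, `N[N:5]=[O:4]`, has an amino group on N5, and N5 is doubly bonded to O4. The product is the open chain `C[C:6](/C(N)=[CH:7]\[N:5](N)[OH:4])=[O:2]`. Four bonds change as drawn. N5-C7 forms and O4-H2 forms. C6-C7 breaks and O2-H2 breaks. In the drawn product C6-O2 rises to a double bond and N5-O4 drops to a single bond. The atoms O2, C6, C7, N5, O4 and H2 make up a ring of six at the transition state.

From the structures alone, the forecaster reasoned that opening the small ring and making a ketone next to the enamine unit should pull the step forward. It reasoned that the nitroso nitrogen would add little push of its own, so it expected the barrier to stay below that of an ordinary group transfer through a cyclic arrangement. The forecaster expected the ring bond between C6 and C7 to stretch first, with the nitrogen-carbon bond forming as the ring opened. The forecaster thought that H2 would stay on O2 until O4 had become basic enough, so the new bond from O4 to H2 should come only beyond the saddle point. The path would then run in two stages over one saddle. On the position of the saddle, the forecaster argued that the release of energy should move it toward the reactant side, but that the coupled proton relay would pull it back to the middle.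

Two conventions are needed for the walk along the path. On energies, barriers are counted from the complex of the two partners; unless something else is named they are given in electronic energy, in the gas phase, at B3LYP-D3(BJ)/def2-SVP. On bonding, bond orders are Wiberg bond orders in the IAO basis.

The place to look at on the way from the reactant end is the top of the profile, where all four changing bonds can be read side by side: 23% into the stretch of the path in which the bonds change, the electronic energy at B3LYP-D3(BJ)/def2-SVP in the gas phase stands at 46.4 kcal/mol above the complex of the two partners; N5-C7 is 2.14 Å long (bond order 0.40), O4-H2 is 1.30 Å long (0.34), C6-C7 is 2.03 Å long (0.39), O2-H2 is 1.11 Å long (0.53). The calculation gives a 46.4 kcal/mol barrier in electronic energy above the complex of the two partners at B3LYP-D3(BJ)/def2-SVP in the gas phase. On the same geometries it gives a 52.2 kcal/mol barrier in electronic energy above the complex of the two partners at ωB97M-V/def2-TZVP//B3LYP-D3(BJ)/def2-SVP in the gas phase. On the height: the blind forecast of 24.0 kcal/mol for the barrier in electronic energy above the complex of the two partners at B3LYP-D3(BJ)/def2-SVP in the gas phase came out 22.4 kcal/mol too low.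

Where does this saddle point lie on the path? In the calculation, the transition state comes at 23% of the stretch of the path in which the bonds change. On its character: the blind forecast that the transition state would be central holds: judged by how far the bond changes have come, the transition state is central.

How do the four bonds stand against one another there? For the ring bond and the new bond to nitrogen, at the transition state, N5-C7 is less advanced than C6-C7. For the ring bond and the proton's new bond, at the transition state, C6-C7 is further along than O4-H2. For the two bonds of the proton, O4-H2 and O2-H2 are about equally far along at the transition state.

The next thing to look at is where H2 sits, and what is left of the ring bond, further toward the product end: 51% into the stretch of the path in which the bonds change, the electronic energy at B3LYP-D3(BJ)/def2-SVP in the gas phase stands at 10.0 kcal/mol above the complex of the two partners; N5-C7 is 1.64 Å long (bond order 0.93), O4-H2 is 0.99 Å long (0.75), C6-C7 is 2.26 Å long (0.04), O2-H2 is 1.62 Å long (0.12).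

On the sequence: the blind forecast that C6-C7 would change before O4-H2 along the path has the numbers leaning its way: they put C6-C7 ahead, though not by enough on every measure for a firm call. On the shape of the path: the forecast that the path would run in two stages does not hold: the path runs in one stage.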